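How far can the median barrier of a class stand in for the barrier of one of its members? This case lets us ask that with the structures in hand.

The starting material is `Nc1cc(O)c(N)[nH]1`, written with labels as `N[c:5]1[nH][c:1](N)[c:9](O)[cH:3]1`. It is a five-membered ring built from one nitrogen and four carbons. C1 and C5 are the two carbons that flank the ring nitrogen, and both carry an amino group. C9 carries the hydroxyl group and C3 carries a hydrogen. The product is `N[C@@]12C=C(O)[C@]1(N)N2`, with labels `N[C@:5]12N[C@@:1]1(N)[C:9](O)=[CH:3]2`. Reading one drawing against the other, one new bond appears: C1-C5 forms, straight across the ring. C1, C5 and the nitrogen between them then make up a three-membered ring in the product, fused along the new bond to a four-membered ring of C1, C9, C3 and C5. The drawn product keeps one double bond between carbons, and it lies between C9 and C3. No bond is marked as breaking. At the transition state the reacting atoms C1 and C5 form a ring of three atoms with the bridging nitrogen.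

What makes this reaction one of a group, and over which reactions is that group counted? The class is defined by the bonds that form and change their bond order (C1-C5 forms, and C1-C9 and C9-C3 and C5-C3 change their bond order), by one reactant molecule and by the RGD1 data set, computed anew at B3LYP-D3(BJ)/def2-SVP; nothing else is shared by rule. The numbers of the class are counted over the 37 reactions of this class from the RGD1 data set that we have computed anew, each with a path of our own that joins its two ends.

Before the first energy, the convention: energies are given in electronic energy at ωB97M-V/def2-TZVP//B3LYP-D3(BJ)/def2-SVP in the gas phase, unless something else is named, and a barrier is counted from the minimum at the reactant end of the path. With that settled, the calculations on the group give a median barrier of the class of 84.2 kcal/mol in electronic energy above the minimum at the reactant end of the path. How widely do the barriers spread around that figure? At one end stands a 10th-percentile barrier of the class of 80.1 kcal/mol. At the other end stands a 90th-percentile barrier of the class of 96.4 kcal/mol. For the energy change from one end of the path to the other, the group has a median reaction energy of the class of 66.3 kcal/mol in electronic energy.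

What does this give for the reaction at hand, before anything of its own is used? Here the class card's estimate of 84.4 kcal/mol for the barrier in electronic energy above the minimum at the reactant end of the path at ωB97M-V/def2-TZVP//B3LYP-D3(BJ)/def2-SVP in the gas phase, made without this reaction, came out 5.0 kcal/mol too high. How good is this way of estimating across the group? Tested on itself, the card shows a mean absolute error of 6.6 kcal/mol for the card's own estimate of the barrier in electronic energy (the median of the other members), each member left out in turn. As a count of close hits, for 16% of the members the left-out estimate lies within two kcal/mol of the calculated barrier.

Now the reaction's own figures. For the closure of C1-C5 in this molecule the calculation finds a barrier of 79.4 kcal/mol in electronic energy above the minimum at the reactant end of the path at ωB97M-V/def2-TZVP//B3LYP-D3(BJ)/def2-SVP in the gas phase. Where does the bicyclic product end up? The path ends with a reaction energy of 67.5 kcal/mol in electronic energy between the minima at the two ends of the path at ωB97M-V/def2-TZVP//B3LYP-D3(BJ)/def2-SVP in the gas phase. As for the place of the top along the path, the saddle point is central.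

That leaves the geometry. How close have C1 and C5 come at the top of the path? Across the group, the upper end of the range is a 90th-percentile C1-C5 length of 1.94 Å at the transition states of the class. For the length in this reaction, the class card's estimate of 1.89 Å for C1-C5 at the transition state, made without this reaction, came out 0.07 Å too long. The optimised saddle point itself has a C1-C5 distance of 1.82 Å at the transition state.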